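I start with what is drawn. The step is `C[Si](C)(C)C[C:10]1=[CH:2][C@H:9]2[N:5]=[N:8][C@:7]1(C)[N:3]=[N:11]2>>C[Si](C)(C)C[c:10]1[c:7](C)[n:8][n:5][cH:9][cH:2]1.[N:11]#[N:3]`.

As drawn, from left to right, this step is a retro-Diels-Alder loss of dinitrogen from the bicyclic adduct of an azine and an alkyne.

I read the reactant atom by atom. C7 and C9 are the two bridgeheads, and three bridges of two atoms each join them. One bridge is N3 and N11, one is N8 and N5, and one is C10 and C2. C7 carries a methyl group. C9 carries a hydrogen. Next to C7 sits C10, and C10 carries the trimethylsilylmethyl group. Next to C9 sits C2, which carries a hydrogen. So the two bridgeheads bear different groups, and their neighbours in the carbon bridge do as well.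

Now the bonds. C7-N3 breaks and N11-C9 breaks. That takes the bridge of N3 and N11 out of the molecule as dinitrogen. C10, C7, N8, N5, C9 and C2 stay joined in one ring, and the methyl group and the trimethylsilylmethyl group stay on it. I commit to following those two breaking bonds, by length and by bond order, and I leave the rest of the ring aside. For the numbers I fix the terms: charges are IAO charges and bond orders are Wiberg bond orders in the IAO basis. For the energies too: unless something else is named, an energy here is an electronic energy at B3LYP-D3(BJ)/def2-SVP in the gas phase, and a barrier is counted from the minimum at the reactant end of the path.

Where does the transition state lie? The transition state comes at 14% of the stretch of the path in which the bonds change.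

I note the height of that point. The climb comes out as a barrier of 1.1 kcal/mol in electronic energy above the minimum at the reactant end of the path at B3LYP-D3(BJ)/def2-SVP in the gas phase. Beside it stands a barrier of 1.9 kcal/mol in electronic energy above the minimum at the reactant end of the path at ωB97M-V/def2-TZVP//B3LYP-D3(BJ)/def2-SVP in the gas phase.

How far have the bond changes come at that point? Judged by how far the bond changes have come at the transition state, 22% on average (under 40% early, over 60% late), the transition state is early; the per cent of the stretch says where it lies on the way, which is another measure.

Next, the two bonds against each other. Do N11-C9 and C7-N3 change together, or one after the other? Along the path N11-C9 and C7-N3 change together.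

Where along the stretch does each bond reach its midway mark? C7-N3 is half changed at 33% of the stretch of the path in which the bonds change, and N11-C9 is half changed at 33% of that stretch.

I go on along the path and keep my eyes on C7 and C9, the two carbons that are losing their nitrogens. 52% into the stretch of the path in which the bonds change, the electronic energy at B3LYP-D3(BJ)/def2-SVP in the gas phase stands at 15.8 kcal/mol below the minimum at the reactant end of the path; C7-N3 is 2.03 Å long (bond order 0.24), N11-C9 is 2.04 Å long (0.24).

I stay with N3 and N11 and check their distances to those carbons once more. 100% into that stretch the energy stands at -45.0 kcal/mol; C7-N3 is 2.43 Å long (bond order 0.05), N11-C9 is 2.48 Å long (0.05).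

The point at 100% of that stretch is not the path's end: its energy stands 19.0 kcal/mol above the minimum at the product end of the path.

The calculation finds a reaction energy in electronic energy between the minima at the two ends of the path at B3LYP-D3(BJ)/def2-SVP in the gas phase that comes to -64.0 kcal/mol.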